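`C[C:6]#[N+:8][CH2-:3].C/[CH:9]=[CH:4]/OC(F)(F)F`

Start with what hangs on the reacting atoms. In the nitrile ylide, C6 carries a methyl group and is bonded to N8, and N8 is bonded to the bare methylene end, C3. On the alkene, C9 carries a methyl group and C4 carries the oxygen of the trifluoromethoxy group. Drawn in full, the reaction is `C[C:6]#[N+:8][CH2-:3].C/[CH:9]=[CH:4]/OC(F)(F)F>>C[C:6]1=[N:8][CH2:3][C@H:9](C)[C@H:4]1OC(F)(F)F`. The step drawn here, read from left to right, is a 1,3-dipolar cycloaddition of a nitrile ylide to an alkene. The new bonds are C6-C4 and C3-C9, and C4-C9 drops to a single bond while C6-N8 drops from a triple to a double bond. The product ring has five atoms, one of them nitrogen.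

From the structures alone one would expect the step to run downhill. The forecaster reasoned that two pi bonds would be spent to make two sigma bonds. It reasoned that a poorly stabilised dipole would push the step further downhill. The forecaster thought, probably mistakenly, that C3 would be the nucleophilic end of the dipole, which in a simple nitrile ylide is usually the nitrile carbon, here C6. On the forecaster's premise, C3 should prefer an electron-poor alkene. An oxygen donor on C4 would make a poor match and should raise the barrier. The forecaster argued that the trifluoromethyl group would damp that donor effect. The alkene would then behave like a plain disubstituted olefin. Its two substituents should add some cost in the approach.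

Now for numbers. Unless the sentence names something else, read every energy as electronic energy at ωB97M-V/def2-TZVP on geometries from B3LYP-D3(BJ)/def2-SVP in the gas phase and every barrier as measured from the separated molecules. The calculation finds a barrier of 8.3 kcal/mol at ωB97M-V/def2-TZVP//B3LYP-D3(BJ)/def2-SVP in the gas phase, in electronic energy, above the separated molecules. On the height of the climb, the blind forecast of 9.5 kcal/mol for the barrier in electronic energy above the separated molecules at ωB97M-V/def2-TZVP//B3LYP-D3(BJ)/def2-SVP in the gas phase lies 1.2 kcal/mol over the calculated value and counts as a hit.

The separated molecules are one starting point; the complex of the two partners at the reactant end of the path is another. Counted from that complex, the climb is a barrier of 11.6 kcal/mol at ωB97M-V/def2-TZVP//B3LYP-D3(BJ)/def2-SVP in the gas phase, in electronic energy, above the complex of the two partners. The two zeros can also be compared at the level of the geometries. Counted from the complex of the two partners the barrier in electronic energy at B3LYP-D3(BJ)/def2-SVP in the gas phase is 5.3 kcal/mol higher than counted from the separated molecules. The depth of the complex is no sharp number here: in a double-zeta basis close partners borrow each other's basis functions, and that lowers both the complex and the transition state by a few kcal/mol against the separated molecules.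

Keep those geometries and change only the method. The barrier in electronic energy above the separated molecules in the gas phase, always with the saddle point and the minima on both sides as optimised at B3LYP-D3(BJ)/def2-SVP, comes to 4.5 kcal/mol at B3LYP-D3(BJ)/def2-SVP, 6.2 kcal/mol at M06-2X/6-311+G(d,p), 4.7 kcal/mol at M06-2X/6-31G(d), 6.6 kcal/mol at PBE0-D3(BJ)/def2-TZVP and 8.3 kcal/mol at ωB97M-V/def2-TZVP. Each method can then be set against the level that made the geometries. In electronic energy in the gas phase, the change from B3LYP-D3(BJ)/def2-SVP to M06-2X/6-311+G(d,p)//B3LYP-D3(BJ)/def2-SVP raises the barrier, counted from the separated molecules, by 1.7 kcal/mol. Next, in electronic energy in the gas phase, the change from B3LYP-D3(BJ)/def2-SVP to M06-2X/6-31G(d)//B3LYP-D3(BJ)/def2-SVP moves the barrier, counted from the separated molecules, by 0.2 kcal/mol: the two values count as about the same. Then, in electronic energy in the gas phase, the change from B3LYP-D3(BJ)/def2-SVP to PBE0-D3(BJ)/def2-TZVP//B3LYP-D3(BJ)/def2-SVP raises the barrier, counted from the separated molecules, by 2.1 kcal/mol.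

Last come the surroundings, with two solvents and two continuum models for each. At B3LYP-D3(BJ)/def2-SVP, in electronic energy, a conductor-like polarizable continuum model of acetonitrile in place of the gas phase raises the barrier, counted from the separated molecules, by 2.0 kcal/mol, and at B3LYP-D3(BJ)/def2-SVP, in electronic energy, the SMD (solvation model based on density) continuum model of acetonitrile in place of the gas phase raises the barrier, counted from the separated molecules, by 2.2 kcal/mol. Then at B3LYP-D3(BJ)/def2-SVP, in electronic energy, a conductor-like polarizable continuum model of toluene in place of the gas phase raises the barrier, counted from the separated molecules, by 1.1 kcal/mol, and at B3LYP-D3(BJ)/def2-SVP, in electronic energy, the SMD (solvation model based on density) continuum model of toluene in place of the gas phase raises the barrier, counted from the separated molecules, by 1.5 kcal/mol.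

That leaves the destination of the step. The path shows a reaction energy of -71.8 kcal/mol at ωB97M-V/def2-TZVP//B3LYP-D3(BJ)/def2-SVP in the gas phase, in electronic energy, between the minima at the two ends of the path. The geometry level shows a reaction energy of -63.8 kcal/mol at B3LYP-D3(BJ)/def2-SVP in the gas phase, in electronic energy, between the minima at the two ends of the path. The separate molecules show a reaction energy of -78.7 kcal/mol at ωB97M-V/def2-TZVP//B3LYP-D3(BJ)/def2-SVP in the gas phase, in electronic energy, between the separate, relaxed molecules of the two sides. The blind forecast of -54.0 kcal/mol for the reaction energy in electronic energy between the separate, relaxed molecules of the two sides at ωB97M-V/def2-TZVP//B3LYP-D3(BJ)/def2-SVP in the gas phase lies 24.7 kcal/mol over the calculated value.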